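How high is the barrier for `C[C:3](/[CH:5]=[CH:1]/CCCC[CH:9]=[CH2:2])=[CH2:4]>>C[C:3]1=[CH:5][C@@H:1]2CCCC[C@H:9]2[CH2:2][CH2:4]1`, and how much does that number depend on the level of theory?

Let us start with the bonds. Two bonds have to form, C1-C9 and C4-C2. Elsewhere the drawing changes only in bond order: C1-C5, C3-C4 and C9-C2 each drop to a single bond, and C5-C3 rises to a double bond. As drawn, from left to right, this step is an intramolecular Diels-Alder reaction.

Now look at what holds the reacting ends together. Four methylene groups link C1 to C9, so the C1-C9 bond closes one ring. The C4-C2 bond closes a second ring, which runs through C3 and C5. The product is drawn with two six-membered rings that share a bond. Its methyl group stays on C3, next to the remaining ring double bond, C5-C3.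

So much for the drawings. The saddle point and the minima on both sides were optimised at B3LYP-D3(BJ)/def2-SVP, and at this saddle point the ring fusion is trans. Each of the three other levels is a single point on those same structures. That leaves three questions open. What does going to each of the other levels do to the barrier? How high is the barrier at each level? And what is the reaction energy at each? We will take them one at a time, and patiently, in that order.

One convention comes ahead of any energy: the setting, unless another is named: electronic energy, B3LYP-D3(BJ)/def2-SVP, the gas phase, with a barrier measured from the reactant at its lowest located minimum.

Take the first of the three single points: from B3LYP-D3(BJ)/def2-SVP to M06-2X/6-31G(d)//B3LYP-D3(BJ)/def2-SVP the barrier, counted from the reactant at its lowest located minimum, rises by 2.7 kcal/mol; both barriers are in electronic energy in the gas phase. On to the second: from B3LYP-D3(BJ)/def2-SVP to PBE0-D3(BJ)/def2-TZVP//B3LYP-D3(BJ)/def2-SVP the barrier, counted from the reactant at its lowest located minimum, moves by 0.8 kcal/mol: the two values count as about the same; both barriers are in electronic energy in the gas phase. The third completes the set: from B3LYP-D3(BJ)/def2-SVP to ωB97X-D/6-311+G(d,p)//B3LYP-D3(BJ)/def2-SVP the barrier, counted from the reactant at its lowest located minimum, rises by 6.1 kcal/mol; both barriers are in electronic energy in the gas phase.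

With the shifts in hand, turn to the barriers themselves, level by level: one set of structures, the saddle point and the minima on both sides as optimised at B3LYP-D3(BJ)/def2-SVP, gives a barrier in electronic energy above the reactant at its lowest located minimum in the gas phase of 21.5 kcal/mol at B3LYP-D3(BJ)/def2-SVP, 24.2 kcal/mol at M06-2X/6-31G(d), 22.3 kcal/mol at PBE0-D3(BJ)/def2-TZVP and 27.6 kcal/mol at ωB97X-D/6-311+G(d,p).

What about the step as a whole, from reactant to product? At the level of the geometry, the calculation arrives at a -42.8 kcal/mol reaction energy at B3LYP-D3(BJ)/def2-SVP in the gas phase, in electronic energy, between the reactant and the product, each at its lowest located minimum. The first of the single points brings a -48.1 kcal/mol reaction energy at M06-2X/6-31G(d)//B3LYP-D3(BJ)/def2-SVP in the gas phase, in electronic energy, between the reactant and the product, each at its lowest located minimum. The second brings a -47.2 kcal/mol reaction energy at PBE0-D3(BJ)/def2-TZVP//B3LYP-D3(BJ)/def2-SVP in the gas phase, in electronic energy, between the reactant and the product, each at its lowest located minimum. The third brings a -45.0 kcal/mol reaction energy at ωB97X-D/6-311+G(d,p)//B3LYP-D3(BJ)/def2-SVP in the gas phase, in electronic energy, between the reactant and the product, each at its lowest located minimum.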